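`CO[C@H:8]1[C:9](=O)[CH:3]=[C:2]1c1cccc([N+](=O)[O-])c1`

Take a look at the reactant with me and go round its ring. The reactant holds a four-membered ring of carbon atoms. C8 carries a methoxy group and one hydrogen. Next to it, C9 is the carbonyl carbon, with its oxygen outside the ring. C3 carries one hydrogen. C2, joined to C3 by the drawn double bond, carries a phenyl ring with a nitro group in the meta position. C2 is also bonded to C8, and that completes the ring. Here is the whole change as drawn: `CO[C@H:8]1[C:9](=O)[CH:3]=[C:2]1c1cccc([N+](=O)[O-])c1>>CO/[CH:8]=[C:2](\c1cccc([N+](=O)[O-])c1)[CH:3]=[C:9]=O`.

As drawn, from left to right, this step is an electrocyclic ring opening of a cyclobutenone to a vinylketene.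

Now read the bonds off the two sides for yourself. C9-C8 breaks. C2-C8 rises to a double bond, C9-C3 rises to a double bond, and C3-C2 drops to a single bond. On the right of the arrow, the methoxy group still stands on C8, the nitrophenyl group still stands on C2, and C9 keeps its oxygen. So you have one bond to break and an open chain of four carbons to follow: C8, C2, C3, C9.

You need two conventions for the walk along the path. The one for energies: what follows is electronic energy at B3LYP-D3(BJ)/def2-SVP in the gas phase wherever nothing else is named, with each barrier counted from the minimum at the reactant end of the path. The one for bonds: by bond order is meant the Wiberg bond order in the IAO basis.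

Watch C9-C8, the bond that breaks. At 27% of the stretch of the path in which the bonds change the electronic energy at B3LYP-D3(BJ)/def2-SVP in the gas phase is 12.0 kcal/mol above the minimum at the reactant end of the path, with C9-C8 at 1.74 Å (bond order 0.77).

Where does the transition state lie? The transition state comes at 58% of the stretch of the path in which the bonds change.

And at what point is the breaking bond halfway through its change? C9-C8 is half changed at 55% of that stretch.

Would you call this transition state early or late? Judged by how far the bond change has come at the transition state, 56% (under 40% early, over 60% late), the transition state is central; the per cent of the stretch says where it lies on the way, which is another measure.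

How high is the climb to it? The calculation gives a 21.2 kcal/mol barrier in electronic energy above the minimum at the reactant end of the path at B3LYP-D3(BJ)/def2-SVP in the gas phase. Beside it stands a 24.9 kcal/mol barrier in electronic energy above the minimum at the reactant end of the path at ωB97M-V/def2-TZVP//B3LYP-D3(BJ)/def2-SVP in the gas phase.

Look once again at C9-C8. At 76% of the stretch of the path in which the bonds change the electronic energy at B3LYP-D3(BJ)/def2-SVP in the gas phase is 16.0 kcal/mol above the minimum at the reactant end of the path, with C9-C8 at 2.28 Å (bond order 0.18).

Note that the point at 76% of that stretch is not the path's end: its energy stands 18.8 kcal/mol above the minimum at the product end of the path. The whole step comes with a reaction energy of -2.8 kcal/mol in electronic energy between the minima at the two ends of the path at B3LYP-D3(BJ)/def2-SVP in the gas phase.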